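Which bonds have to be made and broken in `O=[C:2]=[NH:8].C[C:9](OO)([OH:3])[CH3:1]>>O=[C:2]([NH2:8])[CH3:1].C[C:9](OO)=[O:3]`, and what stands at the reacting atoms? C1-C2 and N8-H3 have to be made, C9-C1 and O3-H3 have to be broken. A carbon-carbon bond forms, a hydrogen-nitrogen bond forms, a carbon-carbon bond breaks, a hydrogen-oxygen bond breaks, a carbon-oxygen single bond becomes a double bond and a carbon-nitrogen double bond becomes a single bond: this pattern the step shares with the other members of its class, steps that start from two molecules, all from a public data set, all recomputed at one level. In the steps of one class the same bonds change and the same ones share an atom; the members have at most 10 non-hydrogen atoms.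

One molecule is isocyanic acid: its carbon C2 carries a terminal oxygen by a double bond and N8 by a second double bond, and N8 bears one hydrogen. The other molecule has a central carbon C9 that carries the methyl carbon C1, a second methyl group, the hydroxyl oxygen O3 with its hydrogen H3, and a hydroperoxy group. At the saddle point the reacting atoms C1, C2, N8, H3, O3 and C9 form a ring of six atoms. C9-O3 rises to a double bond and C2-N8 drops to a single bond. The products are acetamide and peroxyacetic acid. In acetamide the new bond gives C2 a methyl group beside its oxygen and its nitrogen, and N8 now bears two hydrogens, the former H3 among them. In peroxyacetic acid C9 bears the second methyl group, the hydroperoxy group and O3 as a carbonyl oxygen.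

One level throughout, B3LYP-D3(BJ)/def2-SVP, geometries and harmonic frequencies included; 298.15 K, ideal gases at 1 atm each; in this class two molecules meet at the saddle point; each barrier is taken from the separated molecules. The Gibbs free energy of activation is the electronic barrier plus the changes in zero-point energy and thermal enthalpy, plus the entropy term, which is minus the temperature times the change in entropy. The electronic barrier of this step, 56.2 kcal/mol, becomes 68.5 kcal/mol in free energy: the correction amounts to +12.3 kcal/mol. Two molecules become one unit at the saddle point, so free motion turns into vibration: the entropy term alone comes to +13.5 kcal/mol. In the 129 steps counted for this class the median correction is +11.1 kcal/mol, four in five from +9.9 kcal/mol to +12.4 kcal/mol; this step's correction lies inside that range. The rule to carry over: electronic barrier plus 11.1 kcal/mol gives the barrier in free energy, within 1.3 kcal/mol for at least four in five counted steps. For this step the sum is 67.3 kcal/mol, the computed barrier 68.5 kcal/mol: a gap of 1.2 kcal/mol, inside the margin. This step's electronic barrier is better taken from ωB97M-V/def2-TZVP, which on the same geometries gives 64.5 kcal/mol.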